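Here is the problem as it is set. We have `[H]/N=[CH:3]\[N+:1](C)([O-:8])[CH3:7]>>[H]/N=[CH:3]\[N:1](C)[O:8][CH3:7]`, a methyl group that sits on nitrogen in the reactant and on oxygen in the product. How high is the barrier, and what are the C7-O8 and C7-N1 distances at the transition state? For the convention, what follows is electronic energy at B3LYP-D3/TZVP in the gas phase wherever nothing else is named, with each barrier counted from the reactant as the data set optimised it on its own. The energies are the RGD1 data set's own, at B3LYP-D3/TZVP; the set assigned the saddle point to this reaction with a trained classifier and reports no path followed from it at a DFT level; bond orders and charges are ours, at B3LYP-D3(BJ)/def2-SVP on the data set's geometries.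

Let us read the structures. In the reactant `[H]/N=[CH:3]\[N+:1](C)([O-:8])[CH3:7]`, N1 carries a formal positive charge and four substituents: the methyl carbon C7, a second methyl group, the imine carbon C3 and the oxide oxygen O8, which carries the formal negative charge. In the product `[H]/N=[CH:3]\[N:1](C)[O:8][CH3:7]`, N1 is neutral with three substituents, and O8 now holds C7. Two bonds are therefore redrawn: C7-N1 breaks and C7-O8 forms. The nitrogen-oxygen bond is drawn on both sides. N1, O8 and C7 are then the reacting atoms, and at the saddle point they make a ring of three.

What would we say about that ring with no computer at hand? The forecaster reasoned that the methyl carbon must bridge the nitrogen-oxygen edge with poor overlap to both atoms. It reasoned that the imine group on N1 could help by spreading out the lone pair that develops on nitrogen, but that a plain methyl group would have no means of stabilising partial charge or radical character. The forecaster expected the barrier to be set by this three-centre shift. For the geometry, the forecaster expected both partial bonds to C7 to be stretched beyond ordinary single bonds. It thought that the forming bond to oxygen should be the shorter of the two.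

Now the energies. For the climb the calculation gives a barrier of 54.2 kcal/mol in electronic energy at B3LYP-D3/TZVP in the gas phase (above the reactant as the data set optimised it on its own). On the height, the blind forecast of 42.0 kcal/mol for the barrier in electronic energy at B3LYP-D3/TZVP in the gas phase (above the reactant as the data set optimised it on its own) came out 12.2 kcal/mol too low. Between the two sides the calculation gives a reaction energy of -16.4 kcal/mol in electronic energy at B3LYP-D3/TZVP in the gas phase (between the molecules of the two sides, each as the data set optimised it on its own). For the way back it gives a reverse barrier of 70.6 kcal/mol in electronic energy at B3LYP-D3/TZVP in the gas phase (above the product as the data set optimised it on its own).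

Next the triangle itself. On the bond to oxygen, the blind forecast of 1.95 Å for C7-O8 at the transition state came out 0.02 Å too long, which counts as a hit. On the bond to nitrogen, the forecast of 2.05 Å for C7-N1 came out 0.21 Å too long.

How much bonding does C7 keep in that arrangement? A word on terms: by bond order is meant the Wiberg bond order in the IAO basis, by charge the IAO charge, at B3LYP-D3(BJ)/def2-SVP on the data set's geometries. The calculation finds a C7-O8 bond order of 0.39 at the transition state and a C7-N1 bond order of 0.48. On how far each has come: C7-O8 has made 37% of its change in bond order, and C7-N1 has made 49% of its change in bond order. As for where the saddle point stands between the two sides, the transition state is central.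

Where does the charge sit on the three ring atoms? The calculation places N1 with a charge of 0.05 e at the transition state, C7 with a charge of -0.15 e and O8 with a charge of -0.55 e. The neighbouring bond to the imine carbon is drawn single on both sides, and for it the calculation gives an N1-C3 bond order of 1.03.

In short: a barrier of 54.2 kcal/mol in electronic energy at B3LYP-D3/TZVP in the gas phase (above the reactant as the data set optimised it on its own); C7-O8 at 1.93 Å and C7-N1 at 1.84 Å at the transition state. The forecaster's guess that the forming bond to oxygen would be the shorter of the two did not hold.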